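`CC[C@@H]1[C@@H](C(=O)OC)[C@H:2]2[CH:6]=[N:7][C@:3]1(C)[N:8]=[N:5]2>>CC[C@@H]1[C@@H](C(=O)OC)[CH:2]=[CH:6][N:7]=[C:3]1C.[N:5]#[N:8]`

`COC(=O)[C@@H]1[C@@H](C(F)(F)F)[C@:3]2(C)[N:7]=[CH:6][C@H:2]1[N:5]=[N:8]2>>COC(=O)[C@@H]1[C@@H](C(F)(F)F)[C:3](C)=[N:7][CH:6]=[CH:2]1.[N:5]#[N:8]`

The two reactions shown share their class: either one, taken from left to right as drawn, is a retro-Diels-Alder loss of dinitrogen from the bridged adduct of an azine and an alkene or allene.

Common to both reactions: the left-hand side is one bridged bicyclic molecule, and the right-hand side is two molecules, a six-membered ring and dinitrogen. The bridgeheads on the left are C2, which carries a hydrogen, and C3, which carries a methyl group. Three bridges of two atoms each join them: C6 and N7, N5 and N8, and two unlabelled ring carbons, one of which bears the ester group.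

On the right-hand side, N5 and N8 stand apart from the ring as dinitrogen. C3-N8 and N5-C2 are gone, so two bonds break. N8-N5 is drawn double on the left and triple on the right. No new pair of atoms is joined; the new double bonds lie between atoms that were already bonded. C3-N7 rises to a double bond, C2-C6 rises to a double bond, and C6-N7 drops to a single bond. The ring on the right has C2, C6, N7, C3 and the two unlabelled carbons as its six atoms.

The one changed group is the ethyl group of the ethyl member, which is the trifluoromethyl group in the trifluoromethyl member. On both sides of each reaction it sits on the unlabelled ring carbon bonded to C3, next to an atom whose bonds change. The ester-bearing carbon lies between that ring carbon and C2.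

One definition serves both members: right-hand side less left-hand side, taken between the separate, relaxed molecules of the two sides; lower means more negative or less positive, and a lower member is named only where the two differ by more than 1.0 kcal/mol; in the solvent model no structure is relaxed again: reactants and products stand as optimised in the gas phase; neither the kind of energy nor the level changes: each number is an electronic reaction energy at B3LYP-D3(BJ)/def2-SVP.

In the gas phase the reaction energy of the ethyl member is -31.7 kcal/mol and that of the trifluoromethyl member -33.5 kcal/mol: a difference of 1.8 kcal/mol, and the trifluoromethyl member lies lower.

The ethyl member has a reaction energy of -30.6 kcal/mol in a conductor-like polarizable continuum model of toluene, the trifluoromethyl member one of -32.2 kcal/mol; the trifluoromethyl member's reaction energy is the lower of the two, by 1.6 kcal/mol.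

The trifluoromethyl member's reaction energy less the ethyl member's equals the energy of an exchange on paper, in which the trifluoromethyl member's reaction runs forwards and the ethyl member's backwards.

The step from the gas phase to the conductor-like model of toluene changes the reaction energy of the ethyl member by +1.1 kcal/mol and that of the trifluoromethyl member by +1.3 kcal/mol: the difference goes from -1.8 kcal/mol to -1.6 kcal/mol, a change of 0.2 kcal/mol.

The count for this class covers 416 pairs built from 385 reactions: a pair's difference changes by a median of 0.2 kcal/mol, against 1.3 kcal/mol for a reaction energy alone, both as sizes; in eight pairs out of ten the change is 0.4 kcal/mol or less; of 191 pairs with a lower member in the gas phase, that member is still the lower in the conductor-like model of toluene in 179, the other one in none, and the call is too close in 12; this pair was itself counted for the class.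

Looking ahead to the next pair of this class, no correction is applied: the difference in the gas phase is taken over in the conductor-like model of toluene, and eight times out of ten that misses by 0.4 kcal/mol or less; the ranking is kept in 179 of 191 ranked pairs; one reaction energy alone shifts by 1.3 kcal/mol in the median, at least double the 0.2 kcal/mol of a difference; the accuracy of the continuum model is not what these counts test.

For this pair the rule is off by 0.2 kcal/mol, a miss within the 0.4 kcal/mol that covers eight pairs in ten; in the gas phase as in the conductor-like model of toluene, the lower reaction energy belongs to the trifluoromethyl member.

How often such an estimate holds was counted on some computed cases of the class; for further cases it may hold less often.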